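How far along its path does the saddle point of this step lie, and where does that stand among steps of its kind?

Let us start at the reactant end of the path, where no bond has started to change: `Br[C:2](=[CH2:4])[CH:1]=[O:6].C1C[CH:8]=[CH:9]O1>>Br[C:2]1=[CH:1][O:6][C@H:9]2OCC[C@H:8]2[CH2:4]1`.

The step drawn here, read from left to right, is a hetero-Diels-Alder reaction of a heterodiene with an alkene.

The heterodiene is `[CH2:4]=[C:2](Br)[CH:1]=[O:6]`, an aldehyde whose carbonyl carbon C1 is joined to an alkene carbon bearing bromine. Read its four reacting atoms as a chain: the methylene end C4, then C2, then C1, then the carbonyl oxygen O6. C4 is double-bonded to C2, C2 is single-bonded to C1, and C1 is double-bonded to O6. Beyond hydrogen, the one group on this chain is the bromine on C2.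

The alkene is `[CH:8]1=[CH:9]OCC1`, a five-membered ring with one oxygen in it. Its double bond runs between C8 and C9, and each of these carbons bears one hydrogen. C9 is bonded directly to the ring oxygen. C8 is bonded to a ring methylene group, and a second methylene group leads from there back to the ring oxygen.

Now the changes. C4-C8 forms as a new bond between the methylene end and the alkene carbon away from the ring oxygen. O6-C9 forms as a new bond between the carbonyl oxygen and the alkene carbon next to the ring oxygen. No bond breaks outright; the other four change only in order. C2-C1 rises to a double bond. C4-C2 drops to a single bond. C1-O6 drops to a single bond. C8-C9 drops to a single bond. At the saddle point the reacting atoms form a ring of six atoms, in the endo arrangement.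

The product is `Br[C:2]1=[CH:1][O:6][C@H:9]2OCC[C@H:8]2[CH2:4]1`. Its new ring, counted round C2, C1, O6, C9, C8 and C4, has six atoms and shares C8 and C9 with the original five-membered ring. The bromine stays on C2, which now has its double bond to C1. C4 is now a ring methylene group between C2 and C8. C9 now bears two oxygens, O6 and the ring oxygen. C8 and C9, each with its one hydrogen, are the two stereocentres as drawn.

At B3LYP-D3(BJ)/def2-SVP in the gas phase: electronic energies, counted from the complex of the two partners; a bond's progress is the share made of its change in Wiberg bond order between the path's two ends.

The step has a barrier of 14.4 kcal/mol and a reaction energy of -28.4 kcal/mol.

At the saddle point C4-C8 measures 1.97 Å (bond order 0.51) and O6-C9 measures 2.54 Å (bond order 0.13).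

The 165 steps of its class, computed alike, have a median of 35% for how far the two forming bonds have come at the saddle point, and eight of ten lie between 28% and 42%; here it is 33% on the mean: this step lies inside that span.

Halved at the median of their reaction energies, -29.0 kcal/mol, these steps show a median of 30% at the saddle points of the more downhill half and of 39% in the other half: in this class the bonds have come less far at the saddle points of the more downhill steps; this step is of the less downhill half.

Three classes, computed alike and ordered by their median reaction energies, each with that median and, behind it, the median of how far the bonds have come at its saddle points: 274 steps of the kind a retro-Diels-Alder loss of dinitrogen from a 3,6-dihydropyridazine to a diene: -31.5 kcal/mol, 38%; this step's own class, 165 steps: -29.0 kcal/mol, 35%; 45 steps of the kind a loss of dihydrogen from a cyclohexa-1,4-diene to an arene: -3.4 kcal/mol, 47%.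

Over the steps of this step's class the bond in C4-C8's place is the further along at the saddle point in 63 of every 100, the one in O6-C9's place in 0; in 37 the two are level or no call can be made; in this step C4-C8 is the further along.

In this step's class the bonds have come within 7 points of the class's median in eight of ten or more of the steps: so much to allow for on a next step of the class; less far the more downhill that next step is.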